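`C[C:3](=[O:1])[O:6][CH2:7][CH2:5]C#N`

Notes to self on what "the barrier" means for this elimination. The reacting atoms make a ring of six: O1, C3, O6, C7, C5, H5. In `C[C:3](=[O:1])[O:6][CH2:7][CH2:5]C#N` the carbonyl oxygen O1 picks up H5 from C5, the carbon that bears the cyano group. H5-O1 forms, H5-C5 breaks and C7-O6 breaks. C5-C7 and C3-O6 rise to double bonds, and C3-O1 drops to a single bond. The products are `CC(=O)O` and `C=CC#N`.

How high is the saddle point, and how does the answer depend on the kind of energy quoted, on the starting point, on the level? The convention comes ahead of any number: energies are given in electronic energy at M06-2X/def2-TZVP//B3LYP-D3(BJ)/def2-SVP in the gas phase, unless something else is named, and a barrier is counted from the reactant at its lowest located minimum. At this level the calculation gives a barrier of 47.3 kcal/mol.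

Zero-point energy is the vibrational energy a molecule keeps even in its ground state. At this level, going from electronic energy to electronic energy with zero-point energy lowers the barrier by 3.8 kcal/mol.

Enthalpy adds the thermal energy of translation, rotation and vibration, plus the pressure-volume term. Here going from electronic energy to enthalpy lowers the barrier by 4.0 kcal/mol.

Free energy then takes off temperature times entropy, with every vibration treated as a harmonic oscillator. The calculation gives a barrier of 43.5 kcal/mol in free energy (harmonic, 1 atm) above the reactant at its lowest located minimum at M06-2X/def2-TZVP//B3LYP-D3(BJ)/def2-SVP in the gas phase.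

Low modes after Grimme: the entropy of each vibration is a blend of a harmonic oscillator's and a free rotor's, and the softer the vibration, the more of the rotor goes into it; zero-point energy and enthalpy stay harmonic. That treatment gives a barrier of 43.6 kcal/mol in free energy (low modes after Grimme, 1 atm) above the reactant at its lowest located minimum at M06-2X/def2-TZVP//B3LYP-D3(BJ)/def2-SVP in the gas phase.

The standard state fixes the concentration at which the free energy of each species is quoted. With the other standard state the calculation gives a barrier of 43.5 kcal/mol in free energy (harmonic, 1 M) above the reactant at its lowest located minimum at M06-2X/def2-TZVP//B3LYP-D3(BJ)/def2-SVP in the gas phase.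

Second choice: from where to count? There is one reactant molecule, but the path has its own end point. Counted from there, the calculation gives a barrier of 47.3 kcal/mol in electronic energy above the minimum at the reactant end of the path at M06-2X/def2-TZVP//B3LYP-D3(BJ)/def2-SVP in the gas phase.

Third choice: the level, on the same geometry. Side by side, the same saddle point gives a barrier in electronic energy above the reactant at its lowest located minimum of 42.2 kcal/mol at B3LYP-D3(BJ)/def2-SVP, 42.6 kcal/mol at PBE0-D3(BJ)/def2-SVP, 45.8 kcal/mol at ωB97X-D/def2-SVP and 47.3 kcal/mol at M06-2X/def2-TZVP. Against the geometry's own level, going from B3LYP-D3(BJ)/def2-SVP to PBE0-D3(BJ)/def2-SVP//B3LYP-D3(BJ)/def2-SVP moves the barrier by 0.4 kcal/mol, which counts as about the same, and going from B3LYP-D3(BJ)/def2-SVP to ωB97X-D/def2-SVP//B3LYP-D3(BJ)/def2-SVP raises the barrier by 3.6 kcal/mol.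

The medium closes the notes. In the model, going from the gas phase to a conductor-like polarizable continuum model of toluene at B3LYP-D3(BJ)/def2-SVP moves the barrier by 0.7 kcal/mol, which counts as about the same, and going from the gas phase to a conductor-like polarizable continuum model of acetonitrile at B3LYP-D3(BJ)/def2-SVP lowers the barrier by 1.4 kcal/mol.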